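How far does the barrier of this step differ between two kinds of calculation, and what do I allow for on a next step of its class?

Start with the groups on the reacting atoms in `C[N:4]([C:2](c1cccnc1)=[O:5])[Si:8](C)(C)C>>C/[N:4]=[C:2](\c1cccnc1)[O:5][Si:8](C)(C)C`. On the left, N4 bears three groups: a methyl group, the trimethylsilyl group through Si8, and the carbonyl carbon C2. The reactant is thus an amide whose nitrogen has no hydrogen. C2 bears O5 through a double bond, and its third neighbour is a pyridine ring, attached at a carbon meta to the ring nitrogen. Si8 carries three methyl groups beside N4. O5 is bonded to C2 alone. Neither molecule carries a formal charge as drawn.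

As drawn, from left to right, this step is a 1,3-shift of a silyl group from nitrogen to oxygen.

Now take the bonds one at a time. N4, C2 and O5 make a chain of three atoms, and Si8 stands on the nitrogen end of that chain in the reactant. Si8-O5 forms, a new bond from silicon to the carbonyl oxygen. Si8-N4 breaks. Along the chain, N4-C2 rises to a double bond, and C2-O5 drops to a single bond. The pyridine ring has six atoms on both sides of the arrow, and its bonds stay as they are. The three methyl groups on silicon stay on silicon, and the methyl group on nitrogen stays on nitrogen. What is new in the product is a carbon-nitrogen double bond at C2, with N4 bearing the methyl group and C2, and O5 linking C2 to Si8.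

Electronic energies in the gas phase, barriers from the reactant at its lowest located minimum; both levels on geometries from B3LYP-D3(BJ)/def2-SVP. At B3LYP-D3(BJ)/def2-SVP this step's barrier is 16.8 kcal/mol, at ωB97M-V/def2-TZVP 15.0 kcal/mol: a move by -1.8 kcal/mol. Of its class 92 steps are computed alike: for them that move has a median of -2.1 kcal/mol, and eight of ten lie between -3.6 kcal/mol and -1.5 kcal/mol: this step lies inside that span. For a next step of this class computed alike: add the class's median to the barrier at B3LYP-D3(BJ)/def2-SVP and allow for 1.5 kcal/mol: in eight of ten or more of these steps the sum lay that near the barrier at ωB97M-V/def2-TZVP. This step's own sum, 14.7 kcal/mol, misses its barrier at ωB97M-V/def2-TZVP by 0.3 kcal/mol: within the allowance; without the median added the miss is 1.8 kcal/mol; this step is itself among the 92 steps counted.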